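On seeing `F[C:7]([CH:9]=[CH2:2])=[CH2:3].c1cc(C[CH:5]=[O:4])co1>>F[C:7]1=[CH:9][CH2:2][O:4][C@@H:5](Cc2ccoc2)[CH2:3]1`, the forecaster judged that the carbonyl of the aldehyde would be a sluggish site, unactivated and with only a weakly withdrawing group on C5. As drawn, from left to right, this step is a hetero-Diels-Alder reaction of a diene with a heterodienophile. Partner A is `[CH2:2]=[CH:9][C:7](=[CH2:3])F`, which bears C2, C3, C7 and C9, and partner B is `[O:4]=[CH:5]Cc1ccoc1`, which bears O4 and C5.

The drawing settles what must change. C3-C5 and C2-O4 are new bonds, C7-C9 rises to a double bond, and C3-C7, C9-C2 and C5-O4 each drop to a single bond. The ring of the product holds six atoms, C2, C3, C5, C7, C9 and O4, with the fluorine on C7 and the furylmethyl group on C5. The drawing leaves open how hard the step is and what its saddle point looks like.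

The forecaster reasoned that neither partner would be strongly polarised. It expected the addition to be sluggish, and it argued that bringing two molecules together should carry a large entropic penalty. On the lengths, the forecaster reasoned that C3 and C5 would make a larger, softer pair than one that includes the harder, more electronegative oxygen. It expected C3-C5 to be the more advanced contact, and it expected C2-O4 to lag and stay longer. The forecaster argued that the fluorine on C7 should raise the electron density at C3 by pi donation, and that this should favour C3 as the nucleophilic end attacking C5. Both forming bonds should stay longer than their final lengths, and the diene should lose only part of its conjugation, so the forecaster concluded that the transition state would be central.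

Each of these claims needs its own test. The test begins with the object itself: is there a true saddle point, and of what kind? The optimised structure carries a single imaginary frequency of 546i cm-1. Along the path the bonds change in one stage. At the transition state the reacting atoms form a ring of six atoms, and the arrangement is endo. Which motion carries the reaction across? Of the stretching of the two forming bonds in the imaginary mode, C3-C5 makes up 61%.

What has to be known next is the size of the two gaps between the partners. The optimised structure has C3-C5 measuring 2.04 Å at the transition state, and the forecast of 2.05 Å for C3-C5 is 0.01 Å longer than the calculated value and counts as a hit. The opposite contact is C2-O4 measuring 2.02 Å. The forecast of 2.35 Å for C2-O4 is 0.33 Å longer than the calculated value. How far do these contacts stand from the finished ring? Next come C3-C5 measuring 1.54 Å at the product end of the path and C2-O4 measuring 1.41 Å.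

A length is one measure of a bond; the electrons need a second measure. The charges are IAO charges and the bond orders are of Wiberg's kind, in the IAO basis, at B3LYP-D3(BJ)/def2-SVP. For the new contacts the saddle point shows a C3-C5 bond order of 0.47 at the transition state and a C2-O4 bond order of 0.36. What of the bonds already present? The chain of partner A shows a C7-C9 bond order of 1.37, a C3-C7 bond order of 1.37 and a C9-C2 bond order of 1.48. The carbonyl of partner B shows a C5-O4 bond order of 1.43. How far have the new bonds come on their way? C3-C5 stands at 48% of its change in bond order, and C2-O4 stands at 37% of its change in bond order. On average the two forming bonds stand at 42% of their change in bond order, with a synchronicity of 0.86 at the transition state. Where on the path does this place the saddle point? The blind forecast that the transition state would be central holds: the saddle point is central.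

Has charge crossed between the two molecules by this point? Partner A has given up 0.18 e of charge at the transition state, and partner B has taken up 0.18 e of charge at the transition state. Which pair of frontier orbitals stands nearer? The gap from the HOMO of partner B to the LUMO of partner A at B3LYP-D3(BJ)/def2-SVP, 5.2 eV, is smaller than the gap from the HOMO of partner A to the LUMO of partner B at B3LYP-D3(BJ)/def2-SVP, 5.8 eV.

That leaves the question of cost, and a cost needs a stated convention. Unless something else is named, barriers are counted from the separated molecules and given in free energy (low modes after Grimme, 1 atm), in the gas phase, at ωB97M-V/def2-TZVP//B3LYP-D3(BJ)/def2-SVP. What does it take to bend the two molecules into their saddle-point shapes? The electronic distortion energy of partner A at B3LYP-D3(BJ)/def2-SVP in the gas phase, 26.7 kcal/mol, is larger than that of partner B, 14.6 kcal/mol. Their contact in those shapes brings an electronic interaction energy of -24.6 kcal/mol between the two distorted partners at the transition state at B3LYP-D3(BJ)/def2-SVP in the gas phase. The 26.7 kcal/mol of electronic energy to distort partner A, the 14.6 kcal/mol of electronic energy to distort partner B and the electronic interaction energy of -24.6 kcal/mol between them add up to the barrier of 16.7 kcal/mol in electronic energy above the separated molecules at B3LYP-D3(BJ)/def2-SVP in the gas phase. Is the step worth climbing at all? The two sides are separated by a -7.9 kcal/mol reaction energy at ωB97M-V/def2-TZVP//B3LYP-D3(BJ)/def2-SVP in the gas phase, in free energy (low modes after Grimme, 1 atm), between the separate, relaxed molecules of the two sides. One number remains to be asked for, the full climb in free energy, and for it the calculation gives a barrier of 39.0 kcal/mol at ωB97M-V/def2-TZVP//B3LYP-D3(BJ)/def2-SVP in the gas phase, in free energy (low modes after Grimme, 1 atm), above the separated molecules. The blind forecast of 33.0 kcal/mol for the barrier in free energy (low modes after Grimme, 1 atm) above the separated molecules at ωB97M-V/def2-TZVP//B3LYP-D3(BJ)/def2-SVP in the gas phase lies 6.0 kcal/mol under the calculated value.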